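On the four-membered lactone ring of the step `O[C@@H:1]1[C:9](=[O:2])O[CH2:6]1>>O[C@@H:1]1[O:2][C@@:9]12O[CH2:6]2`, C1 carries a hydroxyl group and one hydrogen, C9 is the carbonyl carbon with O2 as its carbonyl oxygen, and C6 is a methylene carbon. A carbon-carbon bond forms, a carbon-oxygen bond forms, a carbon-carbon bond breaks and a carbon-oxygen double bond becomes a single bond: this step and the other members of its class, steps that start from one molecule, taken from two public data sets and computed anew, share this pattern of bonds. The sorting looks at the changing bonds and at which of them share an atom, at nothing beyond in the molecule; the members hold up to 10 non-hydrogen atoms. The reactant `[O:2]=[C:9]1O[CH2:6][C@@H:1]1O` is a hydroxy lactone whose ring runs from C1 to C9, on to the ring oxygen, on to C6 and back to C1, with the ring oxygen as the ester oxygen between C9 and C6. In the step, C1-C6 breaks and the four-membered ring opens there. C6-C9 forms, which puts the methylene carbon on the carbonyl carbon, and C1-O2 forms, which joins the carbonyl oxygen to the hydroxyl-bearing carbon. C9-O2 drops to a single bond. The product `O[C@@H:1]1[O:2][C@:9]12[CH2:6]O2` is a spiro compound: two three-membered rings, each with one oxygen, share C9, one closed by O2 and C1, the other by the ring oxygen and C6. C9 now bears four ring bonds and no double bond, and C1 bears O2 where it bore C6. Both barriers are electronic energies in the gas phase, counted from the minimum at the reactant end of the path, on geometries from B3LYP-D3(BJ)/def2-SVP. This step's barrier is 82.5 kcal/mol at B3LYP-D3(BJ)/def2-SVP and 85.4 kcal/mol at ωB97M-V/def2-TZVP: it moves by +2.9 kcal/mol. Among the 119 steps of its class computed alike the median move is -0.3 kcal/mol; between -3.0 kcal/mol and +3.2 kcal/mol lie eight of ten: this step lies inside that span. In the median the class hardly moves, by -0.3 kcal/mol: what matters is the allowance; what carries over to a next step computed alike is the barrier at B3LYP-D3(BJ)/def2-SVP plus the class's median, with an allowance of 3.5 kcal/mol, as an estimate of the barrier at ωB97M-V/def2-TZVP: it held in eight of ten or more of these steps. Taken as it is, this step's barrier at B3LYP-D3(BJ)/def2-SVP misses the one at ωB97M-V/def2-TZVP by 2.9 kcal/mol; the class's median added gives a sum of 82.2 kcal/mol, 3.2 kcal/mol away: within the allowance; here the barrier at B3LYP-D3(BJ)/def2-SVP taken as it is lies nearer than the sum. This step is itself among the 119 steps counted.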